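In the step `CC1C[CH:2](C)[C:9](=O)[CH:3]=[C:4]1O>>CC1C[CH:2](C)[C:4]1(O)[CH:3]=[C:9]=O`, a hydroxyl group sits on C4, a carbonyl oxygen on C9 and a methyl group on C2, while C3 carries one hydrogen and stands between C9 and C4. Its class: steps of two public data sets, computed anew, in which bonds between the same elements form, break and change their order in the same pattern.

The reactant `C[CH:2]1CC(C)[C:4](O)=[CH:3][C:9]1=O` is a carbocycle of six atoms. Besides C2, C9, C3 and C4, its ring holds a methylene group and a carbon that bears a second methyl group and a hydrogen. That methyl-bearing carbon is bonded to C4, and the methylene group links it to C2. C3-C4 is drawn as a double bond, and the hydroxyl group stands on one of its carbons, so this part of the ring is an enol, with the ketone carbon C9 attached at C3. C2 is a saturated ring carbon bonded to C9, the methylene group, its methyl group and a hydrogen.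

Four bonds change in this step. C2-C9 breaks and C2-C4 forms. C4-C3 drops to a single bond, and C9-C3 rises to a double bond. At the saddle point the reacting atoms form a ring of four atoms.

The product `CC1C[CH:2](C)[C:4]1(O)[CH:3]=[C:9]=O` has a new carbocycle of four atoms, made up of C2, C4, the methylene group and the second methyl-bearing carbon, and a new ketene chain. C4 now bears the hydroxyl group and that chain as well as its two ring bonds. C9 stands outside the ring, doubly bonded to C3 and to its oxygen. C2 retains its methyl group and its hydrogen.

On geometries from B3LYP-D3(BJ)/def2-SVP throughout: electronic energies in the gas phase, with barriers from the minimum at the reactant end of the path. This step's barrier is 82.4 kcal/mol at B3LYP/def2-SVP and 81.6 kcal/mol at B3LYP-D3(BJ)/def2-SVP: it moves by -0.8 kcal/mol. Its class, 808 steps computed alike, has a median of -0.4 kcal/mol for that change, with eight of ten from -1.4 kcal/mol to +0.4 kcal/mol: this step lies inside that span. A small median move, -0.4 kcal/mol: what counts on a next step of this class computed alike is the allowance, 1.0 kcal/mol around the barrier at B3LYP/def2-SVP with the median added: it held in eight of ten or more of these steps. For this step too the sum came within the allowance: 82.0 kcal/mol, 0.4 kcal/mol from its barrier at B3LYP-D3(BJ)/def2-SVP; without the median added the miss is 0.8 kcal/mol; this step is itself among the 808 steps counted.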